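In `CO/[CH:1]=[CH:3]/[CH:8]=[CH2:5].C[C:7](c1ccco1)=[S:9]>>CO[C@H:1]1[CH:3]=[CH:8][CH2:5][S:9][C@:7]1(C)c1ccco1`, C1-C7 and C5-S9 have to be made, but which other bonds change, and what is each molecule on the two sides?

As drawn, from left to right, this step is a hetero-Diels-Alder reaction of a diene with a thiocarbonyl compound.

The new bonds C1-C7 and C5-S9 each join one end of the diene to one atom of the thiocarbonyl group. C1-C3 drops to a single bond, and so does C8-C5. C3-C8 rises to a double bond. C7-S9 drops to a single bond.

On the left, the diene is an open chain of four carbons in the sequence C1, C3, C8, C5. C1 carries a methoxy group and one hydrogen, and C5 is a methylene end. The other molecule has its thiocarbonyl group at C7 and S9. C7 carries a methyl group and a furan ring, attached through the ring carbon next to the ring oxygen.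

On the right stands one molecule, a six-membered ring of C1, C3, C8, C5, S9 and C7, with sulfur as its only ring heteroatom. C1 and C7 are neighbours in this ring, and each is drawn with a defined configuration.

Reaction energies are differences between the separate, relaxed molecules of the two sides; the energies are electronic, in the gas phase; one set of geometries, optimised at B3LYP-D3(BJ)/def2-SVP, serves both levels.

This step's reaction energy is -28.1 kcal/mol at M06-2X/def2-TZVP and -31.1 kcal/mol at ωB97M-V/def2-TZVP; that is a shift of -3.0 kcal/mol.

In this class, with 160 steps counted, shifts run from -4.3 kcal/mol to -1.4 kcal/mol in eight cases of ten, with a median of -2.8 kcal/mol; this step is among those counted and lies inside that span.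

Given a further step of the class, the estimate of the reaction energy at ωB97M-V/def2-TZVP is the value at M06-2X/def2-TZVP less 2.8 kcal/mol, give or take 1.5 kcal/mol, as far as that span reaches from the median; that margin is on the change of level alone; in this class the margin exceeds half of the median shift (1.5 kcal/mol against 2.8 kcal/mol): eight of ten counted steps shift the same way, by anything from -4.3 kcal/mol to -1.4 kcal/mol, so the rule gives the direction rather than the size.

For this step the rule yields -28.1 kcal/mol less 2.8 kcal/mol, that is -30.9 kcal/mol; the calculation at ωB97M-V/def2-TZVP has -31.1 kcal/mol, 0.2 kcal/mol away, inside the margin; the rule aside, 3.0 kcal/mol separates the value at M06-2X/def2-TZVP from the value at ωB97M-V/def2-TZVP.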